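`C[C:9](C)=[S+:4][O-:5].c1coc([C:1]#[CH:8])n1`

How high is the barrier of the step below, and what happens to that number from level to level on one set of optimised geometries?

Two methyl groups sit on C9 of `C[C:9](C)=[S+:4][O-:5]`. C9 is double-bonded to S4, which carries O5; S4 has a formal positive charge and O5 a formal negative one. In `c1coc([C:1]#[CH:8])n1` the triple bond joins C8, which bears a hydrogen, to C1, which bears an oxazole ring through the ring carbon between its oxygen and its nitrogen. The product as drawn is `C[C:9]1(C)[S:4][O:5][C:1](c2ncco2)=[CH:8]1`. Two bonds form, C9-C8 and O5-C1, so a five-membered ring closes through C9, S4, O5, C1 and C8. C9-S4 drops to a single bond, and C8-C1 becomes a double bond. The step drawn here, read from left to right, is a 1,3-dipolar cycloaddition of a sulfine (a thiocarbonyl oxide) to an alkyne.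

At the saddle point the reacting atoms form a ring of five atoms. That saddle point and the minima on both sides were optimised at B3LYP-D3(BJ)/def2-SVP. The other two levels, B3LYP-D3(BJ)/6-31G(d) and ωB97X-D/def2-SVP, are single points on those geometries. Two questions are open. What does each change of level do to the barrier, and what is the barrier at each level? For the energies, the level is B3LYP-D3(BJ)/def2-SVP in the gas phase and the energies are given in electronic energy, unless something else is named; a barrier is counted from the separated molecules.

Begin with the level that differs from the geometry's own in its basis set alone. In electronic energy in the gas phase, the change from B3LYP-D3(BJ)/def2-SVP to B3LYP-D3(BJ)/6-31G(d)//B3LYP-D3(BJ)/def2-SVP moves the barrier, counted from the separated molecules, by 0.7 kcal/mol, which counts as about the same. The next level has another functional on the basis set of the geometry's own level. In electronic energy in the gas phase, the change from B3LYP-D3(BJ)/def2-SVP to ωB97X-D/def2-SVP//B3LYP-D3(BJ)/def2-SVP raises the barrier, counted from the separated molecules, by 5.8 kcal/mol.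

With both shifts stated, the barriers themselves come in the same order of levels. On the geometries optimised at B3LYP-D3(BJ)/def2-SVP, the saddle point's and those of the minima on both sides, the barrier in electronic energy above the separated molecules in the gas phase comes to 12.3 kcal/mol at B3LYP-D3(BJ)/def2-SVP, 11.6 kcal/mol at B3LYP-D3(BJ)/6-31G(d) and 18.1 kcal/mol at ωB97X-D/def2-SVP.

What lies between the two sides of the step in energy? The calculation has a reaction energy in electronic energy between the separate, relaxed molecules of the two sides at B3LYP-D3(BJ)/def2-SVP in the gas phase that comes to -60.9 kcal/mol. Next stands a reaction energy in electronic energy between the separate, relaxed molecules of the two sides at B3LYP-D3(BJ)/6-31G(d)//B3LYP-D3(BJ)/def2-SVP in the gas phase that comes to -59.9 kcal/mol. The third entry is a reaction energy in electronic energy between the separate, relaxed molecules of the two sides at ωB97X-D/def2-SVP//B3LYP-D3(BJ)/def2-SVP in the gas phase that comes to -65.7 kcal/mol. Outside that comparison, ωB97M-V/def2-TZVP, which benchmarks usually find more accurate, gives this step a barrier of 23.3 kcal/mol and a reaction energy of -50.3 kcal/mol on the same geometries.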